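The ring of atoms in which the bonds change can be read from the reaction as drawn, `C[CH:1]=[N+:8]=[N-:5].CCS[CH:7]=[CH2:2]>>CCS[C@@H:7]1[C@@H:1](C)[N:8]=[N:5][CH2:2]1`. As drawn, from left to right, this step is a 1,3-dipolar cycloaddition of a diazo compound to an alkene. At the saddle point the reacting atoms C1, N8, N5, C2 and C7 form a ring of five atoms. C1 carries a methyl group and one hydrogen, N8 is its neighbour, and N5 is the terminal nitrogen. On the alkene, C7 bears the ethylthio group and C2 is the methylene end. Two bonds form, C1-C7 and N5-C2. C7-C2 drops to a single bond, and C1-N8 drops to a single bond. In the product, N8 and N5 are joined by a double bond as drawn, and the methyl and ethylthio groups stand on the neighbouring ring carbons C1 and C7.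

How high is the saddle point, what is the energy of the whole step, and how far do these two numbers differ from level to level? The saddle point and the minima on both sides were optimised at B3LYP-D3(BJ)/def2-SVP in the gas phase, and every other level discussed here is a single point on those geometries. Here the level is B3LYP-D3(BJ)/def2-SVP in the gas phase, energies are told in electronic energy and a barrier is measured from the separated molecules, save where something else is named. The calculation finds a barrier of 10.2 kcal/mol above the separated molecules, in electronic energy at B3LYP-D3(BJ)/def2-SVP in the gas phase. The step as a whole has a reaction energy that comes to -33.9 kcal/mol between the separate, relaxed molecules of the two sides, in electronic energy at B3LYP-D3(BJ)/def2-SVP in the gas phase.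

The next level to examine is PBE0-D3(BJ)/def2-SVP, which keeps the basis set of the geometry's own level. Its single point yields a barrier of 9.2 kcal/mol above the separated molecules, in electronic energy at PBE0-D3(BJ)/def2-SVP//B3LYP-D3(BJ)/def2-SVP in the gas phase. For the whole step, the same single points yield a reaction energy that comes to -42.0 kcal/mol between the separate, relaxed molecules of the two sides, in electronic energy at PBE0-D3(BJ)/def2-SVP//B3LYP-D3(BJ)/def2-SVP in the gas phase. With B3LYP-D3(BJ)/def2-SVP as the reference, PBE0-D3(BJ)/def2-SVP//B3LYP-D3(BJ)/def2-SVP moves the barrier, counted from the separated molecules, by no more than 1.0 kcal/mol, in electronic energy in the gas phase: the two values count as about the same.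

The two remaining levels have a basis set in common, and they are taken one functional after the other. The level to examine now is M06-2X/def2-TZVP. Its single point yields a barrier of 14.6 kcal/mol above the separated molecules, in electronic energy at M06-2X/def2-TZVP//B3LYP-D3(BJ)/def2-SVP in the gas phase. The whole step comes out with a reaction energy that comes to -36.0 kcal/mol between the separate, relaxed molecules of the two sides, in electronic energy at M06-2X/def2-TZVP//B3LYP-D3(BJ)/def2-SVP in the gas phase. With B3LYP-D3(BJ)/def2-SVP as the reference, M06-2X/def2-TZVP//B3LYP-D3(BJ)/def2-SVP gives a barrier, counted from the separated molecules, that is 4.4 kcal/mol higher, in electronic energy in the gas phase.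

The last question concerns ωB97X-D/def2-TZVP: what do the barrier and the reaction energy come to there? The single points return a barrier of 15.6 kcal/mol above the separated molecules, in electronic energy at ωB97X-D/def2-TZVP//B3LYP-D3(BJ)/def2-SVP in the gas phase. For the whole step they return a reaction energy that comes to -37.3 kcal/mol between the separate, relaxed molecules of the two sides, in electronic energy at ωB97X-D/def2-TZVP//B3LYP-D3(BJ)/def2-SVP in the gas phase. With B3LYP-D3(BJ)/def2-SVP as the reference, ωB97X-D/def2-TZVP//B3LYP-D3(BJ)/def2-SVP gives a barrier, counted from the separated molecules, that is 5.4 kcal/mol higher, in electronic energy in the gas phase.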